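The ring of atoms in which the bonds change can be read from the step as drawn: `C[CH:4]=[N+:7]=[N-:3].COC[C:6]#[C:1]C>>COC[C:6]1=[C:1](C)[C@H:4](C)[N:7]=[N:3]1`. At the saddle point C4, N7, N3, C6 and C1 form a ring of five atoms. The step drawn here, read from left to right, is a 1,3-dipolar cycloaddition of a diazo compound to an alkyne.

In the first molecule, C4 carries a methyl group and a hydrogen and is bonded to N7, and N3 stands at the end of the chain. In the second, the triple bond C1-C6 has a methyl group on C1 and a methoxymethyl group on C6. Two bonds form, C4-C1 and N3-C6. C4-N7 drops to a single bond, and C1-C6, drawn triple on the left, is drawn double on the right.

The saddle point and the minima on both sides were optimised at B3LYP-D3(BJ)/def2-SVP in gas phase, and every other level in this discussion is a single point on those structures. No optimisation at any other level forms part of this account. Two questions are open. How high is the barrier at the level of the optimisation, and what reaction energy goes with it? And what shift does each other level bring against that reference?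

Read every energy as electronic energy at B3LYP-D3(BJ)/def2-SVP in the gas phase unless the sentence names something else, and every barrier as measured from the separated molecules. For this step the calculation arrives at a barrier above the separated molecules, in electronic energy at B3LYP-D3(BJ)/def2-SVP in the gas phase that comes to 12.1 kcal/mol. Across the whole step stands a reaction energy of -56.6 kcal/mol between the separate, relaxed molecules of the two sides, in electronic energy at B3LYP-D3(BJ)/def2-SVP in the gas phase.

Next comes the same functional and basis set, stripped of the dispersion term. This single point gives a barrier above the separated molecules, in electronic energy at B3LYP/def2-SVP//B3LYP-D3(BJ)/def2-SVP in the gas phase that comes to 19.2 kcal/mol. Its counterpart for the whole step is a reaction energy of -48.7 kcal/mol between the separate, relaxed molecules of the two sides, in electronic energy at B3LYP/def2-SVP//B3LYP-D3(BJ)/def2-SVP in the gas phase. At B3LYP-D3(BJ)/def2-SVP, in electronic energy, the D3(BJ) dispersion term lowers the barrier, counted from the separated molecules, by 7.1 kcal/mol.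

The two remaining levels each differ from the reference in both functional and basis set. The next single point is at M06-2X/6-31G(d). The calculation yields a barrier above the separated molecules, in electronic energy at M06-2X/6-31G(d)//B3LYP-D3(BJ)/def2-SVP in the gas phase that comes to 13.6 kcal/mol. With B3LYP-D3(BJ)/def2-SVP as the reference, M06-2X/6-31G(d)//B3LYP-D3(BJ)/def2-SVP gives a barrier, counted from the separated molecules, that is 1.5 kcal/mol higher, in electronic energy in the gas phase. For the whole step, the same level has a reaction energy of -61.7 kcal/mol between the separate, relaxed molecules of the two sides, in electronic energy at M06-2X/6-31G(d)//B3LYP-D3(BJ)/def2-SVP in the gas phase.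

The final single point is at ωB97X-D/def2-TZVP. It delivers a barrier above the separated molecules, in electronic energy at ωB97X-D/def2-TZVP//B3LYP-D3(BJ)/def2-SVP in the gas phase that comes to 17.3 kcal/mol. With B3LYP-D3(BJ)/def2-SVP as the reference, ωB97X-D/def2-TZVP//B3LYP-D3(BJ)/def2-SVP gives a barrier, counted from the separated molecules, that is 5.2 kcal/mol higher, in electronic energy in the gas phase. The whole step there comes to a reaction energy of -57.2 kcal/mol between the separate, relaxed molecules of the two sides, in electronic energy at ωB97X-D/def2-TZVP//B3LYP-D3(BJ)/def2-SVP in the gas phase.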